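In `COC(=O)[C:6](C#N)=[N+:7]=[N-:9].C[C:1]#[C:2]Br>>COC(=O)[C@:6]1(C#N)[N:7]=[N:9][C:2](Br)=[C:1]1C` the bonds to be made are C6-C1 and N9-C2, and the bonds to be reduced in order are C6-N7 and C1-C2. The step drawn here, read from left to right, is a 1,3-dipolar cycloaddition of a diazo compound to an alkyne.

As drawn, C6-N7 drops to a single bond and C1-C2 drops to a double bond, and no bond breaks outright. The first molecule, `COC(=O)[C:6](C#N)=[N+:7]=[N-:9]`, is the diazo compound. Its carbon, C6, carries the methyl ester group and the cyano group and is doubly bonded to N7, and it bears no hydrogen. N7 is the central atom of the diazo unit and carries the formal positive charge. N9 is the terminal atom and carries the formal negative charge. The second molecule, `C[C:1]#[C:2]Br`, is the alkyne. Its two carbons are joined by a triple bond, and each bears one substituent: C1 a methyl group and C2 a bromine atom. The drawn pairing joins the carbon end of the diazo unit to the methyl-bearing alkyne carbon, and the terminal nitrogen to the bromine-bearing one.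

What is new in the product, `COC(=O)[C@:6]1(C#N)[N:7]=[N:9][C:2](Br)=[C:1]1C`, is a five-membered ring made up of C6, N7, N9, C2 and C1. C6 is now a stereocentre, drawn as one configuration, with four different neighbours: the ester carbon, the cyano carbon, N7 and C1. The ring holds a double bond between N7 and N9 and another between C1 and C2, and the product carries no formal charges.

On geometries from B3LYP-D3(BJ)/def2-SVP throughout: electronic energies in the gas phase, with barriers from the separated molecules. This step's barrier is 16.6 kcal/mol at B3LYP-D3(BJ)/def2-SVP and 19.7 kcal/mol at B3LYP-D3(BJ)/def2-TZVP: it moves by +3.1 kcal/mol. Eight of ten of the 226 steps of its class computed alike show a move between +1.8 kcal/mol and +4.6 kcal/mol, with a median of +2.8 kcal/mol: this step lies inside that span. Add the class's median to a barrier at B3LYP-D3(BJ)/def2-SVP: in eight of ten or more of these steps the sum lay within 1.8 kcal/mol of the barrier at B3LYP-D3(BJ)/def2-TZVP; on a next step of the class allow for as much. For this step the sum is 19.4 kcal/mol and the barrier at B3LYP-D3(BJ)/def2-TZVP 19.7 kcal/mol: 0.3 kcal/mol apart, within the allowance.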